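Here is the step: `C[N:1](C)Cc1ccco1.C[CH2:6][Cl:8]>>C[N+:1](C)(Cc1ccco1)[CH2:6]C.[Cl-:8]`. The forecaster reasoned that N1 would attack C6 from the back and push Cl8 out. As drawn, from left to right, this step is a Menshutkin reaction (an amine with an alkyl halide). Partner A is `C[N:1](C)Cc1ccco1`, which bears N1, and partner B is `C[CH2:6][Cl:8]`, which bears C6 and Cl8.

I read the drawing myself before going on. N1 carries two methyl groups and a methylene that leads to a furan ring. The ring has five atoms, and one of them is oxygen. C6 is a methylene with one methyl group and Cl8 on it. N1-C6 forms. C6-Cl8 breaks. N1 ends with four carbon neighbours and a positive charge. Cl8 leaves as chloride. Those are the atoms I track from here on.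

Back to the forecaster. It reasoned that the two small methyl groups would keep the amine a reasonably strong nucleophile. It reasoned that the methylene would keep the furan ring out of conjugation with the nitrogen lone pair. It expected the ring oxygen to weaken the nucleophile slightly through an inductive pull. It thought that a primary carbon would allow an easy backside approach. The forecaster judged that chloride would be only a moderate leaving group. It reasoned from the neutral amine and that leaving group to a figure for the barrier. The forecaster expected the carbon-chlorine bond to stretch appreciably before chloride departs. It expected the nitrogen-carbon bond to stay rather long at the saddle point. The forecaster guessed one length for each of these two bonds. It concluded that the transition state would be central.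

Now I go through the calculation, one question at a time. I want geometry, then electrons, then energy. What does the path look like? The path runs in one stage, and the saddle point has a single imaginary frequency of 413i cm-1.

I take the breaking bond. The calculation starts it with C6-Cl8 at 1.85 Å at the reactant end of the path. Next comes C6-Cl8 at 2.32 Å at the transition state. The forecast of 2.32 Å for C6-Cl8 was exactly right, which counts as a hit.

Now the forming bond. Its end point is N1-C6 at 1.52 Å at the product end of the path. The optimised structure of the saddle point has N1-C6 at 2.32 Å at the transition state. The forecast of 2.10 Å for N1-C6 was 0.22 Å too short.

How straight is the line through the three reacting atoms? The geometry has an angle N1-C6-Cl8 of 160° at the transition state. And how do the two bonds share the motion? Of the stretching of the two forming and breaking bonds in the imaginary mode, N1-C6 makes up 50%.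

How far have the bonds come? By bond order is meant the Wiberg bond order in the IAO basis, by charge the IAO charge, at B3LYP-D3(BJ)/ma-def2-SVP (with p functions on hydrogen). I note a bond order of 0.27 for N1-C6 at the transition state and a bond order of 0.49 for C6-Cl8. N1-C6 has covered 29% of the way to its product bond order. C6-Cl8 has covered 48% of the way to its product bond order. On average the two forming and breaking bonds stand at 39% of their change in bond order. The blind forecast that the transition state would be central does not hold: the transition state is early.

Charges come next, atom by atom. For N1 I set a charge of -0.25 e on N1 at the reactant end of the path beside a charge of -0.15 e on N1 at the transition state. For C6 the pair is a charge of -0.18 e on C6 at the reactant end of the path and a charge of -0.06 e on C6 at the transition state. For Cl8 the pair is a charge of -0.21 e on Cl8 at the reactant end of the path and a charge of -0.62 e on Cl8 at the transition state. Now I count by molecule. Partner A has given up 0.23 e of charge at the transition state. Partner B has taken up 0.23 e of charge at the transition state.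

Which pair of orbitals lies closer? The gap from the HOMO of partner A to the LUMO of partner B at B3LYP-D3(BJ)/ma-def2-SVP (with p functions on hydrogen), 6.1 eV, is smaller than the gap from the HOMO of partner B to the LUMO of partner A at B3LYP-D3(BJ)/ma-def2-SVP (with p functions on hydrogen), 8.1 eV.

Energy is my last question. Unless something else is named, an energy here is an electronic energy at ωB97X-D/def2-TZVP on geometries from B3LYP-D3(BJ)/ma-def2-SVP (with p functions on hydrogen) in a conductor-like polarizable continuum model of acetonitrile, and a barrier is counted from the separated molecules; the geometries were optimised in that medium too.

I split the climb into two costs and one return. The 0.4 kcal/mol of electronic energy to distort partner A, the 18.8 kcal/mol of electronic energy to distort partner B and the electronic interaction energy of -11.3 kcal/mol between them add up to the barrier of 7.9 kcal/mol in electronic energy above the separated molecules at B3LYP-D3(BJ)/ma-def2-SVP (with p functions on hydrogen) in a conductor-like polarizable continuum model of acetonitrile.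

Now the medium. Going from the gas phase to a conductor-like polarizable continuum model of acetonitrile at B3LYP-D3(BJ)/ma-def2-SVP (with p functions on hydrogen), both on the geometries optimised in a conductor-like polarizable continuum model of acetonitrile, in electronic energy, lowers the barrier, counted from the separated molecules, by 8.2 kcal/mol. I check two other media as well. Going from the gas phase to a conductor-like polarizable continuum model of dichloromethane at B3LYP-D3(BJ)/ma-def2-SVP (with p functions on hydrogen), both on the geometries optimised in a conductor-like polarizable continuum model of acetonitrile, in electronic energy, lowers the barrier, counted from the separated molecules, by 7.3 kcal/mol. Going from the gas phase to a conductor-like polarizable continuum model of water at B3LYP-D3(BJ)/ma-def2-SVP (with p functions on hydrogen), both on the geometries optimised in a conductor-like polarizable continuum model of acetonitrile, in electronic energy, lowers the barrier, counted from the separated molecules, by 8.4 kcal/mol.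

Where does the step land? The two sides are separated by a reaction energy in electronic energy between the separate, relaxed molecules of the two sides at ωB97X-D/def2-TZVP//B3LYP-D3(BJ)/ma-def2-SVP (with p functions on hydrogen) in a conductor-like polarizable continuum model of acetonitrile that comes to -19.3 kcal/mol.

Only the climb itself remains, and I line up the functionals. On the geometries optimised at B3LYP-D3(BJ)/ma-def2-SVP (with p functions on hydrogen), the saddle point's and those of the minima on both sides, the barrier in electronic energy above the separated molecules in a conductor-like polarizable continuum model of acetonitrile comes to 7.9 kcal/mol at B3LYP-D3(BJ)/ma-def2-SVP (with p functions on hydrogen), 10.9 kcal/mol at B3LYP-D3(BJ)/def2-TZVP, 14.6 kcal/mol at PBE0-D3(BJ)/def2-TZVP, 15.8 kcal/mol at ωB97M-V/def2-TZVP and 15.7 kcal/mol at ωB97X-D/def2-TZVP. The blind forecast of 25.0 kcal/mol for the barrier in electronic energy above the separated molecules at ωB97X-D/def2-TZVP//B3LYP-D3(BJ)/ma-def2-SVP (with p functions on hydrogen) in a conductor-like polarizable continuum model of acetonitrile was 9.3 kcal/mol too high.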